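`C[O:9][C@H:6](O)[C:7](C)(C)[C:1]#N`

The bonds O9-C1, C7-C1 and C6-O9 are the ones to be made and broken in `C[O:9][C@H:6](O)[C:7](C)(C)[C:1]#N>>C[C:7](C)=[CH:6]O.C[O:9][C:1]#N`. The steps of one class all share one pattern of changing bonds between the same elements; in this step a carbon-oxygen bond forms, a carbon-carbon bond breaks, a carbon-oxygen bond breaks and a carbon-carbon single bond becomes a double bond; the members are steps that start from one molecule, taken from two public data sets and computed anew. For the class it counts which bonds change and which of them share an atom, nothing else in the molecule; no member has more than 10 non-hydrogen atoms. The reactant `C[O:9][C@H:6](O)[C:7](C)(C)[C:1]#N` is one open-chain molecule that holds a nitrile and a hemiacetal in the same skeleton. C6 is a stereocentre: it bears one hydrogen, a hydroxyl group and the methoxy oxygen O9, and its fourth bond goes to C7. C7 is a quaternary carbon with two methyl groups, and its remaining bond goes to C1, the carbon of the cyano group. The new bond O9-C1 links the methoxy oxygen to the cyano carbon; C7-C1 breaks and C6-O9 breaks, and the one molecule becomes two. At the saddle point the reacting atoms O9, C1, C7 and C6 form a ring of four atoms. One product, `C[O:9][C:1]#N`, is methyl cyanate, in which O9 bridges the methyl group and the cyano carbon C1. The other, `C[C:7](C)=[CH:6]O`, is an enol: C7-C6 rises to a double bond, C7 bears two methyl groups, and C6 bears one hydrogen and the hydroxyl group. Counted from the minimum at the reactant end of the path: electronic energies, gas phase, geometries from B3LYP-D3(BJ)/def2-SVP throughout. This step's barrier reads 77.4 kcal/mol at M06-2X/def2-TZVP and 74.7 kcal/mol at ωB97M-V/def2-TZVP, a move by -2.7 kcal/mol. Of its class 343 steps are computed alike: for them that move has a median of -2.2 kcal/mol, and eight of ten lie between -3.1 kcal/mol and -0.5 kcal/mol: this step lies inside that span. For a next step computed alike expect the barrier at ωB97M-V/def2-TZVP within 1.7 kcal/mol of its barrier at M06-2X/def2-TZVP plus the class's median: it held in eight of ten or more of these steps. This step's own barriers, 77.4 kcal/mol at M06-2X/def2-TZVP and 74.7 kcal/mol at ωB97M-V/def2-TZVP, differ by 2.7 kcal/mol; adding the median gives 75.2 kcal/mol and leaves 0.5 kcal/mol: within the allowance. This step is itself among the 343 steps counted.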